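The question is how high the barrier of the step `C[Se][C@H]1C[C@@H:7]2[CH:4]=[CH:8][C@H:6]1[N:2]=[N:3]2>>C[Se][C@H]1C[CH:7]=[CH:4][CH:8]=[CH:6]1.[N:3]#[N:2]` stands, and from what each quoted number is counted.

In the reactant, a methylseleno group sits on the saturated carbon next to C6, and a methylene group links that carbon to C7. N2 of the azo bridge sits on C6 and N3 sits on C7, while C6 also binds C8 and C7 also binds C4, the two ends of the C4-C8 double bond. The bonds C7-N3 and N2-C6 break, C7-C4 and C6-C8 rise to double bonds, N2-N3 rises to a triple bond, and C8-C4 drops to a single bond. The step drawn here, read from left to right, is a retro-Diels-Alder loss of dinitrogen from the bridged adduct of an azine and an alkene or allene.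

The forecaster reasoned that the path was symmetry-allowed and that the breaking bonds were weak single bonds to an azo group. It expected the conjugation developing in the product to be felt at the transition state. The forecaster reasoned that the strong triple bond of dinitrogen and the new conjugated diene would release energy in the step.

Unless something else is named, barriers are counted from the reactant at its lowest located minimum and given in electronic energy, in the gas phase, at ωB97M-V/def2-TZVP//B3LYP-D3(BJ)/def2-SVP. The calculation finds a 10.8 kcal/mol barrier at ωB97M-V/def2-TZVP//B3LYP-D3(BJ)/def2-SVP in the gas phase, in electronic energy, above the reactant at its lowest located minimum. On the height of the climb, the blind forecast of 30.0 kcal/mol for the barrier in electronic energy above the reactant at its lowest located minimum at ωB97M-V/def2-TZVP//B3LYP-D3(BJ)/def2-SVP in the gas phase was 19.2 kcal/mol too high.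

Zero-point energy comes first, with an 8.8 kcal/mol barrier at ωB97M-V/def2-TZVP//B3LYP-D3(BJ)/def2-SVP in the gas phase, in electronic energy with zero-point energy, above the reactant at its lowest located minimum. Enthalpy comes next, with a 9.1 kcal/mol barrier at ωB97M-V/def2-TZVP//B3LYP-D3(BJ)/def2-SVP in the gas phase, in enthalpy, above the reactant at its lowest located minimum. Free energy then brings an 8.2 kcal/mol barrier at ωB97M-V/def2-TZVP//B3LYP-D3(BJ)/def2-SVP in the gas phase, in free energy (harmonic, 1 atm), above the reactant at its lowest located minimum. The low modes after Grimme bring an 8.4 kcal/mol barrier at ωB97M-V/def2-TZVP//B3LYP-D3(BJ)/def2-SVP in the gas phase, in free energy (low modes after Grimme, 1 atm), above the reactant at its lowest located minimum.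

The standard state of a free energy for dissolved molecules is the reference concentration at which each species is counted. On the molar standard state, the harmonic free energy shows an 8.2 kcal/mol barrier at ωB97M-V/def2-TZVP//B3LYP-D3(BJ)/def2-SVP in the gas phase, in free energy (harmonic, 1 M), above the reactant at its lowest located minimum. The low-mode treatment on that standard state shows an 8.4 kcal/mol barrier at ωB97M-V/def2-TZVP//B3LYP-D3(BJ)/def2-SVP in the gas phase, in free energy (low modes after Grimme, 1 M), above the reactant at its lowest located minimum.

The starting point of the count is the remaining choice. The minimum at the reactant end of the path is a zero of its own, and from it the saddle point stands as a 9.7 kcal/mol barrier at ωB97M-V/def2-TZVP//B3LYP-D3(BJ)/def2-SVP in the gas phase, in electronic energy, above the minimum at the reactant end of the path.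

What remains is where the step leads. The path shows a reaction energy of -37.9 kcal/mol at B3LYP-D3(BJ)/def2-SVP in the gas phase, in electronic energy, between the minima at the two ends of the path. The path also has a reaction energy of -40.0 kcal/mol at ωB97M-V/def2-TZVP//B3LYP-D3(BJ)/def2-SVP in the gas phase, in electronic energy, between the minima at the two ends of the path. The step ends with a reaction energy of -40.5 kcal/mol at ωB97M-V/def2-TZVP//B3LYP-D3(BJ)/def2-SVP in the gas phase, in electronic energy, between the separate, relaxed molecules of the two sides. The blind forecast of -45.0 kcal/mol for the reaction energy in electronic energy between the separate, relaxed molecules of the two sides at ωB97M-V/def2-TZVP//B3LYP-D3(BJ)/def2-SVP in the gas phase was 4.5 kcal/mol too low.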